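Start with what you can read off the structures, the groups on and next to the reacting atoms, here in the reaction as drawn: `FC(F)(F)[C:5]([O:1][C@H:7](Cc1ccccc1)[CH:4]=[CH2:2])=[NH:8]>>FC(F)(F)[C:5](=[O:1])[NH:8][CH2:2]/[CH:4]=[CH:7]/Cc1ccccc1`. The step drawn here, read from left to right, is a [3,3]-sigmatropic rearrangement of an allylic imidate to an amide (the Overman type).

What does the left side hold? C5 is the imidate carbon: it bears a trifluoromethyl group, a double bond to N8 and a single bond to O1. N8 carries one hydrogen. O1 links C5 to C7. And C7? It is a stereocentre with one hydrogen and a benzyl group, and it is bonded to C4 of a vinyl group, whose terminal methylene carbon is C2. Now count along that chain: N8, C5, O1, C7, C4, C2. You have six atoms, with a double bond at each end.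

Which bonds change? N8-C2 forms, a new bond between the two ends of the chain, and O1-C7 breaks. The other bonds of the chain change as well: C5-O1 rises to a double bond, N8-C5 drops to a single bond, C7-C4 rises to a double bond, and C4-C2 drops to a single bond.

What is new on the right? You now have a secondary amide: C5 is a carbonyl carbon with O1 and N8, and N8 bears C2 as a new substituent. C7 is no longer a stereocentre, and C4 and C7 are joined by a trans double bond.

In this class one molecule passes through the saddle point; its barriers here are measured from the reactant at its lowest located minimum, at B3LYP-D3(BJ)/def2-SVP, gas phase, on that level's own geometries and harmonic frequencies. At absolute zero the vibrations still hold energy, the zero-point energy; its change up to the saddle point corrects the electronic barrier. A correction of -1.0 kcal/mol leads from this step's barrier of 27.9 kcal/mol in electronic energy to 26.9 kcal/mol with zero-point energy. 226 steps of the class are counted: their median correction is -1.2 kcal/mol, and four of five run from -1.7 kcal/mol to -0.9 kcal/mol; this step's correction lies inside that range. With 1.2 kcal/mol taken off, the electronic barrier met the barrier with zero-point energy within 0.5 kcal/mol in at least four of five counted steps; the same serves for a further step of the class. Here: 26.7 kcal/mol with the median correction, 26.9 kcal/mol by the calculation: 0.2 kcal/mol apart, inside the margin.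

How often such an estimate holds was counted on some computed cases of the class; for further cases it may hold less often.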